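Bonds to make and break, read off `[CH:8]#[N+:6][O-:5].COC(=O)[C:2](Br)=[CH2:9]>>COC(=O)[C@:2]1(Br)[O:5][N:6]=[CH:8][CH2:9]1`: C8-C9 and O5-C2 are the new ones, and no pair of atoms drawn bonded on the left comes apart on the right.

As drawn, from left to right, this step is a 1,3-dipolar cycloaddition of a nitrile oxide to an alkene.

The left side has two molecules. The nitrile oxide is a chain of three heavy atoms: C8 carries one hydrogen and a triple bond to N6, N6 carries the formal plus charge, and O5, singly bonded to N6, carries the formal minus charge. In the alkene, C9 is a methylene end, double-bonded to C2, and C2 carries a bromine atom and the methyl ester group. The right side is one neutral molecule with a ring of five atoms, running O5, N6, C8, C9, C2 and back to O5. C9-C2 drops to a single bond. C8-N6 is drawn triple on the left and double on the right. Both formal charges are gone from the drawing. C2 now holds four different groups, namely bromine, the ester carbon, O5 and C9, and the product is drawn as one configuration at that centre.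

A reaction energy is the difference between the separate, relaxed molecules of the two sides; the geometries come from B3LYP-D3(BJ)/def2-SVP and stay the same at both levels; electronic energies in the gas phase are used throughout. The reaction energy of this step is -42.9 kcal/mol at B3LYP-D3(BJ)/def2-SVP, -49.4 kcal/mol at ωB97M-V/def2-TZVP, a shift of -6.5 kcal/mol. For this class (1,539 counted steps), the shift has its median at -7.2 kcal/mol; -9.6 kcal/mol to -5.8 kcal/mol holds eight of ten; among those counted, this step lies inside that span. With a further step of this class in hand, its reaction energy at B3LYP-D3(BJ)/def2-SVP less 7.2 kcal/mol stands for the one at ωB97M-V/def2-TZVP, give or take 2.4 kcal/mol, that span's farthest reach from its median; the margin is on the shift between the two levels alone, not on how accurate either level is. On this step: -42.9 kcal/mol less 7.2 kcal/mol gives -50.1 kcal/mol; the calculation at ωB97M-V/def2-TZVP has -49.4 kcal/mol; the two values lie 0.7 kcal/mol apart, inside the margin.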